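`C[C:2]([CH:3]=[CH2:7])=[CH2:8].O=C1CC[CH:5]=[C:4]1Br`

Question: what does the group on C2 of the diene do to the barrier of its addition to a bromo ketone, and which other quantity changes from member to member?

Answer: the dienophile is the same in all four members, `O=C1CC[CH:5]=[C:4]1Br`, a ring of five carbons. Its reacting atom C4 bears the bromine and is bonded to the ketone carbon, while its reacting atom C5 bears one hydrogen and a ring methylene. The four dienes, in the order methyl, chloro, bromo and fluoro, are `[CH2:7]=[CH:3][C:2](=[CH2:8])C`, `[CH2:7]=[CH:3][C:2](=[CH2:8])Cl`, `[CH2:7]=[CH:3][C:2](=[CH2:8])Br` and `[CH2:7]=[CH:3][C:2](=[CH2:8])F`. In every diene the varied group sits on C2, an inner carbon bonded to C3 and to the terminal methylene C8. The other terminal methylene, C7, is attached to C3, so C3 stands between C2 and C7. The varied group therefore sits directly on a reacting atom, right next to the terminus C8. As drawn, the members fall into two groups: the methyl member has a carbon on C2, and the chloro, bromo and fluoro members have a halogen there.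

For the methyl member the labelled reaction is `C[C:2]([CH:3]=[CH2:7])=[CH2:8].O=C1CC[CH:5]=[C:4]1Br>>C[C:2]1=[CH:3][CH2:7][C@@:4]2(Br)C(=O)CC[C@H:5]2[CH2:8]1`, and the other three members use the same numbers for the reacting atoms. Two bonds form, C7-C4 and C8-C5, and the reacting atoms form a ring of six atoms. C3-C2 rises to a double bond. C7-C3, C2-C8 and C4-C5 each drop to a single bond. Two rings share the C4-C5 bond in the product: the new ring of six carbons and the old ring of five. The product keeps the bromine on C4 and the varied group on C2.

What would the group on C2 do to the barrier? The forecaster reasoned that the ketone would make the dienophile electron poor, and that a diene richer in electrons should react faster. The forecaster expected that the methyl group would donate with no withdrawing pull. The forecaster thought that all three halogens would pull electron density inductively and give some back through their lone pairs. The forecaster argued that fluorine would give back the most and would also be the smallest group. The forecaster thought that chlorine would donate less well and be larger. The forecaster expected that bromine would donate least and would add repulsion near the ring ketone and the other bromine. The forecaster judged that the barriers would rise from the methyl member through the fluoro member and the chloro member to the bromo member.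

Now the energies. Unless something else is named, an energy here is an electronic energy at ωB97M-V/def2-TZVP on geometries from B3LYP-D3(BJ)/def2-SVP in the gas phase, and a barrier is counted from the separated molecules. As to the barriers, the blind forecast that the barriers would rise in the order the methyl member, the fluoro member, the chloro member and the bromo member stays open: the calculation does not settle it: in rising order of the barrier in electronic energy above the separated molecules at ωB97M-V/def2-TZVP//B3LYP-D3(BJ)/def2-SVP in the gas phase: the bromo member, 19.1 kcal/mol, and the chloro member, 19.1 kcal/mol, and the fluoro member, 19.6 kcal/mol, and the methyl member, 19.8 kcal/mol, about the same. The calculation gives a range of 0.7 kcal/mol between the lowest and the highest value of the barrier in electronic energy above the separated molecules at ωB97M-V/def2-TZVP//B3LYP-D3(BJ)/def2-SVP in the gas phase in the series.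

What happens to the reaction energy from diene to diene? Taking the dienes in the order named at the start, the calculation gives a reaction energy of -45.0 kcal/mol in electronic energy between the separate, relaxed molecules of the two sides at ωB97M-V/def2-TZVP//B3LYP-D3(BJ)/def2-SVP in the gas phase for the methyl member. Next comes a reaction energy of -45.4 kcal/mol in electronic energy between the separate, relaxed molecules of the two sides at ωB97M-V/def2-TZVP//B3LYP-D3(BJ)/def2-SVP in the gas phase for the chloro member. Beside it stands a reaction energy of -45.6 kcal/mol in electronic energy between the separate, relaxed molecules of the two sides at ωB97M-V/def2-TZVP//B3LYP-D3(BJ)/def2-SVP in the gas phase for the bromo member. The remaining diene has a reaction energy of -44.2 kcal/mol in electronic energy between the separate, relaxed molecules of the two sides at ωB97M-V/def2-TZVP//B3LYP-D3(BJ)/def2-SVP in the gas phase for the fluoro member.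

The last matter is the pair of new bonds at the saddle point. The bond orders are of Wiberg's kind, in the IAO basis, at B3LYP-D3(BJ)/def2-SVP. Which of C7-C4 and C8-C5 has come further, going by length and by bond order? The optimised saddle points show 2.53 Å for C7-C4 and 2.03 Å for C8-C5 at the transition state of the methyl member, and 2.55 Å for C7-C4 and 2.02 Å for C8-C5 at the transition state of the chloro member. The other two show 2.54 Å for C7-C4 and 2.03 Å for C8-C5 at the transition state of the bromo member, and 2.55 Å for C7-C4 and 2.02 Å for C8-C5 at the transition state of the fluoro member. In bond order, C7-C4 has covered 22% of the way to its product bond order at the transition state of the methyl member, while C8-C5 has covered 49% of the way to its product bond order. Turning to the halogens, C7-C4 has covered 22% of the way to its product bond order at the transition state of the fluoro member, and C8-C5 has covered 50% of the way to its product bond order. C8-C5 is further along than C7-C4 at the transition state of the chloro member, and at the transition state of the bromo member, C8-C5 is further along than C7-C4. On the position of the saddle point along the path, the transition state is early in all four members.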